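`CS[C:3](=[S:1])[O:2][c:9]1ccccc1-c1ccc(Br)cc1`

One group is all that differs. The ring carbon next to C9 carries a 4-bromophenyl group in `CS[C:3](=[S:1])[O:2][c:9]1ccccc1-c1ccc(Br)cc1` and a propanoyl group in `CCC(=O)c1cccc[c:9]1[O:2][C:3](=[S:1])SC`; the methylthio group, C3 and the rest of the ring are common to both. Drawn with labels, the step for the 4-bromophenyl member is `CS[C:3](=[S:1])[O:2][c:9]1ccccc1-c1ccc(Br)cc1>>CS[C:3]([S:1][c:9]1ccccc1-c1ccc(Br)cc1)=[O:2]`, and for the propanoyl member it is `CCC(=O)c1cccc[c:9]1[O:2][C:3](SC)=[S:1]>>CCC(=O)c1cccc[c:9]1[S:1][C:3](SC)=[O:2]`.

Reading the drawings: the aryl ring moves from oxygen to sulfur. C9-S1 forms and C9-O2 breaks in the same step. Meanwhile O2-C3 rises to a double bond and C3-S1 drops to a single bond. The varied group stands on no atom that gains or loses a bond. It stands on the neighbour of C9, the carbon that trades O2 for S1.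

Open points for these notes. Does swapping the group touch the barrier at all, and in which direction? Does a difference show at C9-O2, at C9-S1, or at both? Do the charges on the reacting atoms differ? What happens to the energy of the whole step?

The barrier comes up now. The setting, unless another is named: electronic energy, ωB97M-V/def2-TZVP//B3LYP-D3(BJ)/def2-SVP, the gas phase, with a barrier measured from the reactant at its lowest located minimum. In the calculation, going from the 4-bromophenyl member to the propanoyl member lowers the barrier in electronic energy above the reactant at its lowest located minimum at ωB97M-V/def2-TZVP//B3LYP-D3(BJ)/def2-SVP in the gas phase by 1.3 kcal/mol, from 42.5 kcal/mol to 41.2 kcal/mol.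

Next, each saddle point, one drawn bond at a time. By bond order is meant the Wiberg bond order in the IAO basis, by charge the IAO charge, at B3LYP-D3(BJ)/def2-SVP. On where each saddle point sits along the path, the transition state is central in both members.

The varied group neighbours C9, and C9 holds both bonds in play. Begin with the bond to the departing oxygen: how long is C9-O2 in each optimised structure? C9-O2 at the transition state of the 4-bromophenyl member, 1.88 Å, is longer than that bond at the transition state of the propanoyl member, 1.82 Å. Then the incoming sulfur: what about C9-S1? C9-S1 at the transition state of the 4-bromophenyl member, 2.32 Å, is longer than that bond at the transition state of the propanoyl member, 2.24 Å.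

Three reacting atoms have charges to set side by side, member against member. At the carbon itself, the charge on C9 at the transition state of the 4-bromophenyl member, 0.16 e, and that at the transition state of the propanoyl member, 0.17 e, are about the same. On the oxygen, the charge on O2 at the transition state of the 4-bromophenyl member, -0.38 e, is more negative than that at the transition state of the propanoyl member, -0.35 e. On the sulfur, the charge on S1 at the transition state of the propanoyl member, 0.00 e, is more positive than that at the transition state of the 4-bromophenyl member, -0.04 e.

Now the end of the step, product against reactant. The reaction energy in electronic energy between the reactant and the product, each at its lowest located minimum at ωB97M-V/def2-TZVP//B3LYP-D3(BJ)/def2-SVP in the gas phase for the propanoyl member, -12.7 kcal/mol, is higher than that for the 4-bromophenyl member, -13.8 kcal/mol. A second pair of barriers belongs here: the barrier in electronic energy above the reactant at its lowest located minimum at B3LYP-D3(BJ)/def2-SVP in the gas phase for the 4-bromophenyl member, 40.8 kcal/mol, and that for the propanoyl member, 40.6 kcal/mol, are about the same.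

Does the barrier go along with the C9-O2 distance at the transition state?

In this pair the lower barrier in electronic energy above the reactant at its lowest located minimum at ωB97M-V/def2-TZVP//B3LYP-D3(BJ)/def2-SVP in the gas phase goes with the shorter C9-O2 distance at the transition state.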